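On seeing `c1c(ccc(-c2c(C[N:7]3CCC(C)CC3)no[n+]2[O-])c1)F.[Cl:5][CH2:3]C(NC)=O>>CNC(=O)[CH2:3][N@+:7]1(Cc2no[n+]([O-])c2-c2ccc(F)cc2)CC[C@H](C)CC1.[Cl-:5]` the forecaster thought that charge separating between two neutral molecules should make the step intrinsically costly. In kind, the step is a substitution of halide by a tertiary amine. N7 is a ring nitrogen with a methylene substituent that links it to a heteroaryl ring, and that heteroaryl ring also bears a fluorophenyl group. C3 stands between the amide carbonyl carbon and Cl5. Each reactant is neutral overall, and the products are an ammonium cation and chloride. N7-C3 forms and C3-Cl5 breaks.

The forecaster expected the amide carbonyl to activate C3. It reasoned that the amide hydrogen should lean toward the developing chloride. The polarisable heteroaryl ring and its exocyclic oxygen were expected to lend electrostatic support to the growing ammonium centre. Against these effects, the forecaster argued that fully substituted N7 should resist becoming four-coordinate. The heteroaryl methyl group was expected to reduce the nucleophilicity of N7. The forecaster judged that strong binding between the two partners would add to the barrier. It reasoned that tightening at the saddle point might add slightly more. From these effects the forecaster inferred a single value for the barrier. For the geometry, it expected C3-Cl5 to be stretched well beyond its normal length. The forecaster expected N7-C3 to be longer than a finished ammonium bond because the activated electrophile would keep it looser.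

A neural network potential named OrbMol v2 produced both geometries and energies. The measure is gas-phase free energy (298 K and 1 atm, low modes treated after Grimme), from the complex of both partners, except where stated. The calculation places the step at a barrier of 31.0 kcal/mol. The blind forecast of 23.0 kcal/mol for the barrier came out 8.0 kcal/mol too low. The path was traced from one starting conformer.

GFN2-xTB gave both the charges and the Wiberg bond orders. Around C3, the saddle point has N7-C3-Cl5 at 170° at the saddle. The finished ammonium centre has N7-C3 measuring 1.51 Å in the path's last minimum. For the forming bond, the saddle point carries a bond order of 0.36 for N7-C3 at the saddle point and an N7-C3 distance of 2.02 Å at the transition state. The guess of 2.03 Å for N7-C3 proved 0.01 Å too long. The bond to chlorine comes next, and the reactant has C3-Cl5 of length 1.79 Å at the path's reactant end. The saddle point pairs a bond order of 0.50 for C3-Cl5 in the transition structure with C3-Cl5 measuring 2.32 Å at the transition state. The forecast of 2.33 Å for C3-Cl5 ended up 0.01 Å too long. The potential imitates ωB97M-V with def2-TZVPD.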